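Start with what the drawing gives you. On one side of the board stands `CCOc1cccc([C:7]#[N+:1][S-:5])c1`. Its chain runs from C7 through N1 to S5. C7 carries the aryl ring with the ethoxy group in the meta position, N1 carries a formal positive charge and S5 a formal negative charge. On the other side stands `Br[C:3]#[CH:4]`, with a triple bond between C3 and C4. C3 bears the bromine and C4 bears a hydrogen.

Which atoms have to meet? The two ends of the chain, C7 and S5, each bond to one alkyne carbon. How many ways can you pair them? Two, and both start from the same pair of molecules. Either way the product is a five-membered ring holding nitrogen and sulfur.

Take the substituted carbon at carbon path: `CCOc1cccc([C:7]#[N+:1][S-:5])c1.Br[C:3]#[CH:4]>>CCOc1cccc(-[c:7]2[n:1][s:5][cH:4][c:3]2Br)c1`. Here C7-C3 and S5-C4 form. In the product, `CCOc1cccc(-c2nscc2Br)c1`, the bromine stands on the ring carbon next to the aryl-bearing carbon.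

Now take the substituted carbon at sulfur path: `CCOc1cccc([C:7]#[N+:1][S-:5])c1.Br[C:3]#[CH:4]>>CCOc1cccc(-[c:7]2[n:1][s:5][c:3](Br)[cH:4]2)c1`. Here C7-C4 and S5-C3 form. In the product, `CCOc1cccc(-c2cc(Br)sn2)c1`, the bromine stands on the ring carbon bonded to sulfur.

Which way should the reaction go, judging from the structures alone? The forecaster reasoned that S5 would be the soft, nucleophilic end of the chain and that C7 would be the electrophilic end. The forecaster argued that lone pairs on bromine would push density onto C4 and that C3 would accept density from sulfur. That should pair C7 with C4 and S5 with C3. The forecaster judged that a bromine next to the aryl-bearing carbon would sit poorly and that the large sulfur end would accommodate it with ease. The forecaster expected that the substituted carbon at sulfur path would have the lower barrier, and that a definite gap would separate the two paths.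

Now you need energies, and what follows is electronic energy at ωB97M-V/def2-TZVP on geometries from B3LYP-D3(BJ)/def2-SVP in the gas phase wherever nothing else is named, with each barrier counted from the separated molecules. As to the order of the two paths, the blind forecast that the substituted carbon at sulfur path would have the lower barrier does not hold: the barrier in electronic energy above the separated molecules at ωB97M-V/def2-TZVP//B3LYP-D3(BJ)/def2-SVP in the gas phase on the substituted carbon at sulfur path, 13.0 kcal/mol, is higher than that on the substituted carbon at carbon path, 11.7 kcal/mol. The blind forecast of 2.5 kcal/mol for the gap by which the substituted carbon at sulfur path would lie below the other, both barriers taken in electronic energy above the separated molecules at ωB97M-V/def2-TZVP//B3LYP-D3(BJ)/def2-SVP in the gas phase, came out 3.8 kcal/mol too large.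

Set the two side by side and you can read the gap directly: the barrier in electronic energy above the separated molecules at ωB97M-V/def2-TZVP//B3LYP-D3(BJ)/def2-SVP in the gas phase of the substituted carbon at carbon path lies 1.3 kcal/mol below that of the substituted carbon at sulfur path. The substituted carbon at carbon path is favoured over the substituted carbon at sulfur path, of the paths computed.

What do the two saddle points look like? Before you walk to them, note the convention: the bond orders are of Wiberg's kind, in the IAO basis and the charges are IAO charges, at B3LYP-D3(BJ)/def2-SVP. On the substituted carbon at carbon path, the optimised structure has lengths of 2.40 Å for C7-C3 and 2.66 Å for S5-C4 at the transition state of the substituted carbon at carbon path. S5-C4 and C7-C3 are about equally far along at the transition state of the substituted carbon at carbon path. Turn to the other path, whose saddle point shows lengths of 2.33 Å for C7-C4 and 2.76 Å for S5-C3 at the transition state of the substituted carbon at sulfur path. C7-C4 and S5-C3 are about equally far along at the transition state of the substituted carbon at sulfur path.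

And where does each saddle point stand on its way from reactants to product? The transition state is early in both paths.

What about the charges on the chain ends? The two paths are about the same in the charge on C7 and the charge on S5, all at the transition state. So look at the two alkyne carbons instead. The substituted carbon at carbon path has C3 with a charge of -0.23 e at the transition state of the substituted carbon at carbon path and C4 with a charge of -0.20 e. The substituted carbon at sulfur path has C4 with a charge of -0.25 e at the transition state of the substituted carbon at sulfur path and C3 with a charge of -0.17 e.

What do you get at the far end of each path? The reaction energy in electronic energy between the separate, relaxed molecules of the two sides at ωB97M-V/def2-TZVP//B3LYP-D3(BJ)/def2-SVP in the gas phase on the substituted carbon at sulfur path, -90.5 kcal/mol, and that on the substituted carbon at carbon path, -89.7 kcal/mol, are about the same.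

Finally, take the barriers once more from the geometry calculations themselves, where the barrier in electronic energy above the separated molecules at B3LYP-D3(BJ)/def2-SVP in the gas phase on the substituted carbon at sulfur path, 8.8 kcal/mol, is higher than that on the substituted carbon at carbon path, 7.6 kcal/mol.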